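Look at what hangs on the two carbons that lose a bond: `CO[C:2]1=[C:7](C)[C@:1]2(C)[CH:11]=[CH:4][C@H:3]1[C:9](=O)[O:8]2>>CO[c:2]1[cH:3][cH:4][cH:11][c:1](C)[c:7]1C.O=[C:9]=[O:8]`. The step drawn here, read from left to right, is a retro-Diels-Alder loss of carbon dioxide from the bicyclic adduct of a 2-pyrone and an alkyne. C1 carries a methyl group and the ring oxygen O8, and it has no hydrogen; C3 carries one hydrogen and the carbonyl carbon C9. Next door to C3 stands C2 with a methoxy group, and next door to C1 stands C7 with a methyl group. The starting material is a bicycle: a six-membered carbon ring spanned by a two-atom ester bridge. That carbon ring has two double bonds as drawn, C2-C7 and C4-C11. The product side holds two molecules. One is carbon dioxide, made up of C9, O8 and the carbonyl oxygen. The other is a benzene ring with a methoxy group on C2, methyl groups on C7 and C1, and hydrogens on C3, C4 and C11. Two bonds are gone, C3-C9 and C1-O8. No new bond joins atoms that stood apart in the reactant. O8-C9 rises to a double bond, the second carbon-oxygen double bond of carbon dioxide. The ring bonds of the product are those of benzene, in place of the two separate double bonds. Electronic energies in the gas phase are used throughout; a reaction energy is the difference between the separate, relaxed molecules of the two sides; the geometries come from B3LYP-D3(BJ)/def2-SVP and stay the same at both levels. This step's reaction energy reads -52.8 kcal/mol at B3LYP/def2-SVP and -46.8 kcal/mol at B3LYP-D3(BJ)/def2-SVP: a shift of +6.0 kcal/mol. Over 367 counted steps of this class, the median shift is +5.7 kcal/mol, with eight of ten between +5.4 kcal/mol and +6.4 kcal/mol; among those counted, this step lies inside that span. For a further step in this class, add 5.7 kcal/mol to the value at B3LYP/def2-SVP, and the result estimates its reaction energy at B3LYP-D3(BJ)/def2-SVP; the margin is 0.7 kcal/mol, that span's farthest reach from its median; what the margin covers is the shift's spread among the counted steps, not the error of either level. On this step: -52.8 kcal/mol plus 5.7 kcal/mol gives -47.1 kcal/mol, against -46.8 kcal/mol at B3LYP-D3(BJ)/def2-SVP, 0.3 kcal/mol away, inside the margin.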